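`C=[CH:4][C:7](O)(O)[NH:9][CH:2]=O`

In this reaction one bond forms, C2-C4, and two bonds break, C7-C4 and N9-C2; which other reactions change the same bonds, and how high do their barriers lie? The question starts from the drawing of the reactant, `C=[CH:4][C:7](O)(O)[NH:9][CH:2]=O`. C7 carries two hydroxyl groups, the vinyl carbon C4 and the nitrogen N9. N9 in turn carries the formyl carbon C2. C4 and C2 are therefore both one bond away from the C7-N9 link, and the four atoms C2, C4, C7 and N9 are the ones that can close into a ring. The whole event is written as `C=[CH:4][C:7](O)(O)[NH:9][CH:2]=O>>O[C:7](O)=[NH:9].C=[CH:4][CH:2]=O`. The vinyl group leaves C7 and is attached to the formyl carbon, which gives `C=CC=O`. The rest of the molecule remains as `[NH:9]=[C:7](O)O`, in which C7-N9 rises to a double bond. At the saddle point the reacting atoms form a ring of four atoms.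

How high is the climb through such a ring? For what comes next, energies are given in electronic energy at ωB97M-V/def2-TZVP//B3LYP-D3(BJ)/def2-SVP in the gas phase, unless something else is named, and a barrier is counted from the minimum at the reactant end of the path. For this reaction the calculation finds a barrier of 78.9 kcal/mol in electronic energy above the minimum at the reactant end of the path at ωB97M-V/def2-TZVP//B3LYP-D3(BJ)/def2-SVP in the gas phase. The two products together lie at a reaction energy of 14.3 kcal/mol in electronic energy between the minima at the two ends of the path at ωB97M-V/def2-TZVP//B3LYP-D3(BJ)/def2-SVP in the gas phase.

How close to that barrier can one come from related reactions alone, with nothing known of the case itself? The class is defined by the bonds that form, break and change their bond order (C2-C4 forms, C7-C4 and N9-C2 break, and C7-N9 changes its bond order), by one reactant molecule and by the RGD1 data set, computed anew at B3LYP-D3(BJ)/def2-SVP; nothing else is shared by rule. The numbers of the class are counted over 31 of the reactions of this class from the RGD1 data set that we have computed anew, each with a path of our own that joins its two ends. The anchor taken from this set is a median barrier of the class of 84.1 kcal/mol in electronic energy above the minimum at the reactant end of the path. Toward the bottom of the spread stands a 10th-percentile barrier of the class of 68.0 kcal/mol. Applied to the present case, the class card's estimate of 84.9 kcal/mol for the barrier in electronic energy above the minimum at the reactant end of the path at ωB97M-V/def2-TZVP//B3LYP-D3(BJ)/def2-SVP in the gas phase, made without this reaction, came out 6.0 kcal/mol too high. How reliable is such a figure over the set as a whole? The test by omission yields a mean absolute error of 12.4 kcal/mol for the card's own estimate of the barrier in electronic energy (the median of the other members), each member left out in turn. In the same test, for 10% of the members the left-out estimate lies within two kcal/mol of the calculated barrier.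

The same procedure can be asked about geometry: how long are the three changing bonds at the saddle point? Among the computed members, the breaking bond to the migrating carbon spans the range between a 10th-percentile C7-C4 length of 1.76 Å at the transition states of the class and a 90th-percentile C7-C4 length of 2.47 Å. For the forming bond the set has a 10th-percentile C2-C4 length of 1.68 Å. The optimised saddle point of this reaction has lengths of 1.78 Å for C2-C4 and 2.07 Å for C7-C4 and 1.57 Å for N9-C2 at the transition state. For the new bond, the class card's estimate of 1.97 Å for C2-C4 at the transition state, made without this reaction, came out 0.19 Å too long. For the bond from C7 to the vinyl carbon, the class card's estimate of 2.12 Å for C7-C4 at the transition state, made without this reaction, came out 0.05 Å too long. For the bond from nitrogen to the formyl carbon, the class card's estimate of 1.60 Å for N9-C2 at the transition state, made without this reaction, came out 0.03 Å too long.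

Lengths of different bonds do not by themselves tell how far a change has gone, and for that purpose the bond orders are of Wiberg's kind, in the IAO basis, at B3LYP-D3(BJ)/def2-SVP. By this measure, at the transition state, C2-C4 is further along than N9-C2. Likewise, at the transition state, N9-C2 is less advanced than C7-C4. Where along the path does the saddle point stand? By the computed bond orders, this is a central transition state.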